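Student: How high is the barrier when `CC` and `CN(O)C(=O)O` swap bonds in a single step, and what does the transition state look like?

Let us begin with what the forecaster could see, and what not. It had the drawn structures, the list of bonds that change, and the method to be used. It had no number from the calculation. The drawing is `C[CH3:8].C[N:1](O)[C:7](=O)O>>C[N:1](O)[CH2:8]C.O=[CH:7]O`. C8-H8 breaks and N1-C7 breaks, while C7-H8 forms and N1-C8 forms, and the reacting atoms N1, C8, H8 and C7 make a ring of four atoms at the saddle point. For naming, partner A is `C[CH3:8]`, which bears H8 and C8, and partner B is `C[N:1](O)[C:7](=O)O`, which bears N1 and C7.

Now the reasoning from the structures alone. The forecaster reasoned that C8-H8 is a strong, unpolarised bond with no neighbouring group to weaken it. It thought that the hydroxyl group on N1 would ease the cleavage of N1-C7 somewhat, but that the acid would still give up its amide-type conjugation. The forecaster judged that an exchange of this kind between σ bonds, without a metal, should cost a great deal of energy, and it expected the unactivated hydrocarbon to push the cost up further. The forecaster judged the step to be mildly uphill, so it expected a late transition state. C8-H8 should then be clearly stretched there, and N1-C8 should be partly made yet still long.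

Then the calculation. A word on conventions comes beforehand: what follows is electronic energy at B3LYP-D3(BJ)/def2-SVP in the gas phase wherever nothing else is named, with each barrier counted from the separated molecules. The climb comes out as a barrier of 93.4 kcal/mol in electronic energy above the separated molecules at B3LYP-D3(BJ)/def2-SVP in the gas phase. On that height, the blind forecast of 74.0 kcal/mol for the barrier in electronic energy above the separated molecules at B3LYP-D3(BJ)/def2-SVP in the gas phase came out 19.4 kcal/mol too low. The cost can be split between the two molecules: the 69.1 kcal/mol of electronic energy to distort partner A, the 47.6 kcal/mol of electronic energy to distort partner B and the electronic interaction energy of -23.3 kcal/mol between them add up to the barrier of 93.4 kcal/mol in electronic energy above the separated molecules at B3LYP-D3(BJ)/def2-SVP in the gas phase.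

The geometry is the next question. For the new bond to nitrogen, the optimised saddle point has an N1-C8 distance of 2.30 Å at the transition state, against an N1-C8 distance of 1.46 Å at the product end of the path. The blind forecast of 2.05 Å for N1-C8 at the transition state came out 0.25 Å too short. The bond to hydrogen in partner A starts with a C8-H8 distance of 1.10 Å at the reactant end of the path and reaches a C8-H8 distance of 1.80 Å at the transition state. For this length, the forecast of 1.42 Å for C8-H8 came out 0.38 Å too short.

How far has each bond come? Here another convention is needed: by bond order is meant the Wiberg bond order in the IAO basis, by charge the IAO charge. For the hydrogen, C8-H8 has made 81% of its change in bond order at the transition state and C7-H8 has made 78% of its change in bond order. On the nitrogen side, N1-C8 has made 33% of its change in bond order and N1-C7 has made 36% of its change in bond order. Over the whole ring, the four forming and breaking bonds have made 57% of their change in bond order on average. As to where the saddle point sits on the path, the blind forecast that the transition state would be late does not hold: the saddle point is central. For steps of this kind the more reliable ωB97M-V/def2-TZVP puts the barrier about 7 kcal/mol higher than B3LYP-D3(BJ)/def2-SVP does, which would make it about 100 kcal/mol for this step.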